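Here is the step, and you begin with the groups on its reacting atoms as drawn: `N[C:1](N)=[CH:3]C[O:6][CH:8]=O>>N[C:1](N)([CH:8]=O)[C@H:3]1C[O:6]1`. The class of this step gathers steps that start from one molecule, drawn from a public data set and recomputed alike, in each of which, as here, a carbon-carbon bond forms, a carbon-oxygen bond forms, a carbon-oxygen bond breaks and a carbon-carbon double bond becomes a single bond. The class takes in which changing bonds share an atom and leaves out all else in a structure; in size the members go up to 10 non-hydrogen atoms.

What sits on C1? Two amino groups, and its double bond to C3. What sits on C3? One hydrogen and a methylene group, and that methylene group carries O6. C3 and O6 are therefore one atom apart in the chain. And what is O6? It is the ester oxygen of a formate ester, and its partner C8 is the formyl carbon, with one hydrogen and a carbonyl oxygen of its own. Which bonds change, then? The C8-O6 bond breaks. The formyl carbon C8 forms a new bond to C1, the C1-C8 bond. O6 forms a new bond to C3, the C3-O6 bond. The C1-C3 bond drops to a single bond. How are the reacting atoms arranged at the saddle point? C1, C3, O6 and C8 form a ring of four atoms there. What is new in the product? A three-membered ring of C3, O6 and the methylene carbon, and a formyl group on C1, which now bears that group, its two amino groups and the ring carbon C3.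

Geometries from B3LYP-D3(BJ)/def2-SVP; on them electronic energies in the gas phase, barriers from the minimum at the reactant end of the path. 86.9 kcal/mol at B3LYP-D3(BJ)/def2-SVP, 86.3 kcal/mol at ωB97M-V/def2-TZVP: this step's barrier moves by -0.6 kcal/mol between the two. The class's own record, 125 steps computed alike: a median move of +0.1 kcal/mol, eight of ten from -1.9 kcal/mol to +3.1 kcal/mol: this step lies inside that span. The class's median move is small, +0.1 kcal/mol, so it is the allowance that counts; for a next step of this class computed alike, add the class's median to its barrier at B3LYP-D3(BJ)/def2-SVP and allow 3.0 kcal/mol either way for the barrier at ωB97M-V/def2-TZVP: it held in eight of ten or more of these steps. With nothing added this step's barriers at B3LYP-D3(BJ)/def2-SVP and at ωB97M-V/def2-TZVP lie 0.6 kcal/mol apart; the sum with the median, 87.0 kcal/mol, is 0.7 kcal/mol off, within the allowance; for this one step adding the median widens the miss. The 125 steps counted include this step.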